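In `CCC[C:3]1=[CH:4][CH:6]=[CH:8][C@@H:1]1[B:9](C)C`, the saturated ring carbon C1 carries a hydrogen and the dimethylboryl group, whose boron is labelled B9. C3, the ring neighbour on one side, carries the propyl group and is doubly bonded to C4. C8, the ring neighbour on the other side, carries a hydrogen and is doubly bonded to C6. The ring holds five atoms, all of them carbon.

Two ring neighbours give boron two destinations. The shift onto the substituted carbon is `CCC[C:3]1=[CH:4][CH:6]=[CH:8][C@@H:1]1[B:9](C)C>>CCC[C@@:3]1([B:9](C)C)[CH:4]=[CH:6][CH:8]=[CH:1]1`. B9-C3 forms and B9-C1 breaks. C1-C8 and C4-C6 rise to double bonds, while C3-C4 and C6-C8 drop to single bonds. The propyl-bearing carbon ends up saturated and holds both groups. The shift away from the group is `CCC[C:3]1=[CH:4][CH:6]=[CH:8][C@@H:1]1[B:9](C)C>>CCC[C:3]1=[CH:1][C@@H:8]([B:9](C)C)[CH:6]=[CH:4]1`. B9-C8 forms and B9-C1 breaks. C1-C3 and C6-C4 rise to double bonds, while C8-C6 and C4-C3 drop to single bonds. In this product the propyl group stays on a doubly bonded carbon, and boron stands on a carbon that also bears a hydrogen.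

The forecaster expected that the shift onto C3 would bring the incoming boryl group up beside the propyl chain, while the shift onto C8 would meet only a hydrogen. The forecaster argued that the shift onto C3 would give the less stable product, since an alkyl group should prefer a carbon of the conjugated diene to a saturated ring carbon. Barriers of such closely related shifts should also follow the stability of their products, in the forecaster's view. The forecaster thought that both effects would push the same way. The forecaster expected that the shift away from the group would have the lower barrier, and it guessed a definite size for the gap.

Barriers are counted from the reactant at its lowest located minimum; unless something else is named they are given in electronic energy, in the gas phase, at ωB97M-V/def2-TZVP//B3LYP-D3(BJ)/def2-SVP. The blind forecast that the shift away from the group path would have the lower barrier holds: the barrier in electronic energy above the reactant at its lowest located minimum at ωB97M-V/def2-TZVP//B3LYP-D3(BJ)/def2-SVP in the gas phase on the shift onto the substituted carbon path, 6.6 kcal/mol, is higher than that on the shift away from the group path, 3.1 kcal/mol. As for the size of the gap, the blind forecast of 3.0 kcal/mol for the gap by which the shift away from the group path would lie below the other, both barriers taken in electronic energy above the reactant at its lowest located minimum at ωB97M-V/def2-TZVP//B3LYP-D3(BJ)/def2-SVP in the gas phase, came out 0.5 kcal/mol too small, which counts as a hit.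

The two transition states can now be taken in turn. By bond order is meant the Wiberg bond order in the IAO basis, at B3LYP-D3(BJ)/def2-SVP. Take the shift onto C3. B9-C3 at the transition state of the shift onto the substituted carbon path, 1.79 Å, and B9-C1, 1.81 Å, are about the same. In terms of bond order, B9-C3 stands at 60% of its change in bond order at the transition state of the shift onto the substituted carbon path, and B9-C1 stands at 52% of its change in bond order. The shift onto C8 comes next. B9-C8 at the transition state of the shift away from the group path, 1.79 Å, and B9-C1, 1.76 Å, are about the same. Its bond orders give a matching pair of figures: B9-C8 stands at 53% of its change in bond order at the transition state of the shift away from the group path, and B9-C1 stands at 43% of its change in bond order.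

The shift away from the group path is favoured over the shift onto the substituted carbon path, of the paths computed. Between the two saddle points, the barrier in electronic energy above the reactant at its lowest located minimum at ωB97M-V/def2-TZVP//B3LYP-D3(BJ)/def2-SVP in the gas phase of the shift onto the substituted carbon path lies 3.5 kcal/mol above that of the shift away from the group path.

Where do the two saddle points part? The bond that both paths break offers a direct comparison. For its length, B9-C1 at the transition state of the shift onto the substituted carbon path, 1.81 Å, is longer than that bond at the transition state of the shift away from the group path, 1.76 Å. Its change in bond order gives the second comparison: the share of its change in bond order that B9-C1 has made at the transition state of the shift away from the group path, 43%, is smaller than that at the transition state of the shift onto the substituted carbon path, 52%. As to the position along each path, the transition state is central in both paths.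

The two products are different molecules, each with its own energy relative to the reactant. The reaction energy in electronic energy between the separate, relaxed molecules of the two sides at ωB97M-V/def2-TZVP//B3LYP-D3(BJ)/def2-SVP in the gas phase on the shift away from the group path, -0.1 kcal/mol, is lower than that on the shift onto the substituted carbon path, 3.6 kcal/mol. The pair of barriers can also be read at the level of the geometries: the barrier in electronic energy above the reactant at its lowest located minimum at B3LYP-D3(BJ)/def2-SVP in the gas phase on the shift away from the group path, 3.6 kcal/mol, is lower than that on the shift onto the substituted carbon path, 7.4 kcal/mol.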